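Start with what you can read off the drawing: `CC[C:2](/[CH:8]=[N:3]/C(C)(C)C)=[N+:5]=[N-:9]>>CC[c:2]1[cH:8][n:3](C(C)(C)C)[n:9][n:5]1`. On the left, C2 carries an ethyl group and the diazo unit, with N5 bonded to C2 and N9 at the far end. C2 is also bonded to C8, which bears one hydrogen and a double bond to N3. N3 carries a tert-butyl group. On the right stands a five-membered ring. The ethyl group stays on C2 and the tert-butyl group stays on N3.

The step drawn here, read from left to right, is a ring closure of an alpha-diazoimine to a 1,2,3-triazole.

Which bond is new? N3-N9 forms. Nothing is drawn as breaking. What else changes in the drawing? N3-C8 and C2-N5 drop to single bonds, and C8-C2 gains double-bond character.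

How hard should that closure be? The forecaster thought that the chain must fold about C8-C2 to bring N3 toward N9. It expected that folding to cost little. The tert-butyl group on N3 was expected to add slightly to the barrier, and the ethyl group on C2 should hardly matter. The forecaster reasoned that the lone pair on N3 would attack an electrophilic N9 with ease. The forecaster concluded that the closure should be easy. And the product? The forecaster expected a step running steeply downhill, since a reactive diazo group and an imine would become a triazole ring with a new nitrogen-nitrogen sigma bond.

Now you need terms for the count: unless something else is named, barriers are counted from the reactant at its lowest located minimum and given in electronic energy, in the gas phase, at ωB97M-V/def2-TZVP//B3LYP-D3(BJ)/def2-SVP. For this closure the calculation gives a barrier that comes to 9.7 kcal/mol above the reactant at its lowest located minimum, in electronic energy at ωB97M-V/def2-TZVP//B3LYP-D3(BJ)/def2-SVP in the gas phase. The blind forecast of 10.0 kcal/mol for the barrier in electronic energy above the reactant at its lowest located minimum at ωB97M-V/def2-TZVP//B3LYP-D3(BJ)/def2-SVP in the gas phase came out 0.3 kcal/mol too high, which counts as a hit.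

From where else can you count? The path has a minimum of its own at the reactant side. Start there and you have a barrier that comes to 8.2 kcal/mol above the minimum at the reactant end of the path, in electronic energy at ωB97M-V/def2-TZVP//B3LYP-D3(BJ)/def2-SVP in the gas phase.

What happens when you keep the structures and change the method? One set of structures, the saddle point and the minima on both sides as optimised at B3LYP-D3(BJ)/def2-SVP, gives a barrier in electronic energy above the reactant at its lowest located minimum in the gas phase of 8.9 kcal/mol at B3LYP-D3(BJ)/def2-SVP, 8.5 kcal/mol at B3LYP-D3(BJ)/6-31G(d), 12.6 kcal/mol at M06-2X/def2-TZVP, 9.3 kcal/mol at ωB97X-D/def2-SVP and 9.7 kcal/mol at ωB97M-V/def2-TZVP. How does each compare with the level of the geometry? Going through them in turn, in electronic energy in the gas phase, the change from B3LYP-D3(BJ)/def2-SVP to B3LYP-D3(BJ)/6-31G(d)//B3LYP-D3(BJ)/def2-SVP moves the barrier, counted from the reactant at its lowest located minimum, by 0.4 kcal/mol: the two values count as about the same. Next, in electronic energy in the gas phase, the change from B3LYP-D3(BJ)/def2-SVP to ωB97X-D/def2-SVP//B3LYP-D3(BJ)/def2-SVP moves the barrier, counted from the reactant at its lowest located minimum, by 0.4 kcal/mol: the two values count as about the same. Finally, in electronic energy in the gas phase, the change from B3LYP-D3(BJ)/def2-SVP to M06-2X/def2-TZVP//B3LYP-D3(BJ)/def2-SVP raises the barrier, counted from the reactant at its lowest located minimum, by 3.7 kcal/mol.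

And where does the step lead? The path delivers a -30.4 kcal/mol reaction energy between the minima at the two ends of the path, in electronic energy at ωB97M-V/def2-TZVP//B3LYP-D3(BJ)/def2-SVP in the gas phase. The closure shows a -26.2 kcal/mol reaction energy between the minima at the two ends of the path, in electronic energy at B3LYP-D3(BJ)/def2-SVP in the gas phase. The step has a -29.2 kcal/mol reaction energy between the reactant and the product, each at its lowest located minimum, in electronic energy at ωB97M-V/def2-TZVP//B3LYP-D3(BJ)/def2-SVP in the gas phase. The blind forecast of -29.0 kcal/mol for the reaction energy in electronic energy between the reactant and the product, each at its lowest located minimum at ωB97M-V/def2-TZVP//B3LYP-D3(BJ)/def2-SVP in the gas phase came out 0.2 kcal/mol too high, which counts as a hit.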